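Let us put the step on the board and read it: `Fc1cc(F)cc([C:3](=[CH2:1])/[CH:7]=[CH:2]\[CH:5]=[CH:9]/[CH3:6])c1>>Fc1cc(F)cc(/[C:3]([CH3:1])=[CH:7]/[CH:2]=[CH:5]\[CH:9]=[CH2:6])c1`. Start with the two carbons that trade H6. C6 is a methyl carbon at one end of the chain, and its neighbour is C9. C1 is a methylene end at the other, and its neighbour is C3. C3 also carries the aryl ring, with a fluorine at each of the two meta positions, and it is joined to C7. From C7 the chain runs on through C2 and C5 to C9.

Now we compare the two sides. The C1-H6 bond forms and the C6-H6 bond breaks. C6-C9, C2-C5 and C3-C7 each rise to a double bond, while C5-C9, C2-C7 and C1-C3 each drop to a single bond.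

The step drawn here, read from left to right, is a [1,7]-sigmatropic hydrogen shift.

We take the saddle point and the minima on both sides as optimised at B3LYP-D3(BJ)/def2-SVP, and every other level is a single point on those geometries. How high is the barrier at each level? What energy separates the two sides? Unless something else is named, an energy here is an electronic energy at B3LYP-D3(BJ)/def2-SVP in the gas phase, and a barrier is counted from the reactant at its lowest located minimum. For this step we start with a barrier of 19.7 kcal/mol in electronic energy above the reactant at its lowest located minimum at B3LYP-D3(BJ)/def2-SVP in the gas phase. Next on the board comes a barrier of 22.1 kcal/mol in electronic energy above the reactant at its lowest located minimum at B3LYP/6-31G(d)//B3LYP-D3(BJ)/def2-SVP in the gas phase. The third line carries a barrier of 23.4 kcal/mol in electronic energy above the reactant at its lowest located minimum at M06-2X/6-31G(d)//B3LYP-D3(BJ)/def2-SVP in the gas phase.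

Now for the two ends of the step. The calculation gives a reaction energy of -4.0 kcal/mol in electronic energy between the separate, relaxed molecules of the two sides at B3LYP-D3(BJ)/def2-SVP in the gas phase. Beneath it we write a reaction energy of -5.2 kcal/mol in electronic energy between the separate, relaxed molecules of the two sides at B3LYP/6-31G(d)//B3LYP-D3(BJ)/def2-SVP in the gas phase. The last line of this column holds a reaction energy of -3.1 kcal/mol in electronic energy between the separate, relaxed molecules of the two sides at M06-2X/6-31G(d)//B3LYP-D3(BJ)/def2-SVP in the gas phase.

Back to the barrier, then: what separates each single-point level from the level of the geometry, and in which direction? We take the second line of the first column, where set against B3LYP-D3(BJ)/def2-SVP, B3LYP/6-31G(d)//B3LYP-D3(BJ)/def2-SVP raises the barrier, counted from the reactant at its lowest located minimum, by 2.4 kcal/mol, both in electronic energy in the gas phase. On the third line, set against B3LYP-D3(BJ)/def2-SVP, M06-2X/6-31G(d)//B3LYP-D3(BJ)/def2-SVP raises the barrier, counted from the reactant at its lowest located minimum, by 3.7 kcal/mol, both in electronic energy in the gas phase.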